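In `C[N:9]1[C:2](=[O:5])[C:6](=[O:7])[CH:3]=[C:1]1Br>>C/[N:9]=[C:1](\Br)[CH:3]=[C:6]=[O:7].[C-:2]#[O+:5]`, the bonds that have to be broken are N9-C2 and C2-C6; every other change is a change of order between atoms already bonded to each other.

The step drawn here, read from left to right, is a loss of carbon monoxide from a pyrrole-2,3-dione to an imidoylketene.

What does the reactant hold at these atoms? It is `C[N:9]1[C:2](=[O:5])[C:6](=[O:7])[CH:3]=[C:1]1Br`, a ring of five atoms, running N9, C2, C6, C3, C1 and back to N9. N9 bears a methyl group and is joined to C2 and C1. C2 and C6 are neighbouring carbonyl carbons: C2 carries O5 and C6 carries O7, each by a double bond. C3 bears one hydrogen and is double-bonded to C1, and C1 bears the bromine.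

What becomes of C2? It is the atom shared by the two bonds that break. N9-C2 is lost and C2-C6 is lost, and O5 remains as the sole partner of C2. C2-O5 rises to a triple bond. This pair of atoms is the carbon monoxide of the right-hand side, `[C-:2]#[O+:5]`, drawn with a formal negative charge on C2 and a formal positive charge on O5.

What becomes of the four ring atoms that remain? They form the open chain `C/[N:9]=[C:1](\Br)[CH:3]=[C:6]=[O:7]`, with the ring gone. N9-C1 rises to a double bond, and N9 now has C1 as its sole ring-derived neighbour. C3-C1 drops to a single bond. C6-C3 rises to a double bond, and C6 now bears double bonds to C3 and to O7, the ketene end of the chain. C6-O7 is drawn as a double bond on both sides of the arrow. The methyl group stays on N9, the bromine on C1 and the hydrogen on C3.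

In this class one molecule passes through the saddle point; level, geometries and harmonic frequencies: B3LYP-D3(BJ)/def2-SVP; an ideal gas, 298.15 K, 1 atm; barriers count from the reactant at its lowest located minimum.

The Gibbs free energy of activation is the electronic barrier plus the changes in zero-point energy and thermal enthalpy, plus the entropy term, which is minus the temperature times the change in entropy.

The barrier goes from 37.5 kcal/mol in electronic energy to 32.2 kcal/mol in free energy: by -5.3 kcal/mol.

One molecule keeps its translation and nearly all its rotation: the entropy term alone comes to -2.8 kcal/mol.

176 reactions counted for the class: a median correction of -4.8 kcal/mol, four in five between -5.5 kcal/mol and -4.2 kcal/mol; here it lies inside that range.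

What to try on a further reaction of the class: take off 4.8 kcal/mol, allow a margin of 0.7 kcal/mol; at least four cases in five stayed inside that.

For this reaction the median correction gives 32.7 kcal/mol, the computed barrier 32.2 kcal/mol: a gap of 0.5 kcal/mol, inside the margin.

How often such an estimate holds was counted on some computed cases of the class; for further cases it may hold less often.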